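`COC(=O)[C:4]([C:8](C)=[CH2:9])=[CH2:3].c1coc([CH:7]=[O:5])n1`

I start with the groups. C4 carries the ester group. C8 carries a methyl group. C3 and C9 are the methylene ends of the diene. C7 is the aldehyde carbon, it carries the oxazole ring, and O5 is its carbonyl oxygen.

I write the step down: `COC(=O)[C:4]([C:8](C)=[CH2:9])=[CH2:3].c1coc([CH:7]=[O:5])n1>>COC(=O)[C:4]1=[C:8](C)[CH2:9][O:5][C@H:7](c2ncco2)[CH2:3]1`.

As drawn, from left to right, this step is a hetero-Diels-Alder reaction of a diene with a heterodienophile.

C3-C7 forms. C9-O5 forms. C4-C8 rises to a double bond. C3-C4 drops to a single bond. C8-C9 drops to a single bond. C7-O5 drops to a single bond. At the transition state the reacting atoms form a ring of six, in an endo shape.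

Now I would ask what a forecaster expected from these structures alone. The forecaster reasoned that the ester group lowered the electron density of the diene. It reasoned that the oxazole ring made the aldehyde carbon quite electrophilic. The forecaster judged the pairing to be somewhat mismatched. It thought that a carbonyl group without acid activation would react slowly. For the reaction energy, the forecaster reasoned that two pi bonds were traded for two sigma bonds. It argued that the carbonyl pi bond was strong and that the diene lost its conjugation. It expected the new ring to keep the ester conjugation. The forecaster expected a clearly exothermic reaction of no huge size.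

Before any energy, I fix the ground rules: the level is ωB97M-V/def2-TZVP//B3LYP-D3(BJ)/def2-SVP in the gas phase, the energies are given in electronic energy and a barrier is counted from the separated molecules, unless something else is named.

How high is the barrier? The calculation gives a barrier that comes to 19.9 kcal/mol above the separated molecules, in electronic energy at ωB97M-V/def2-TZVP//B3LYP-D3(BJ)/def2-SVP in the gas phase.

The blind forecast of 27.0 kcal/mol for the barrier in electronic energy above the separated molecules at ωB97M-V/def2-TZVP//B3LYP-D3(BJ)/def2-SVP in the gas phase turned out 7.1 kcal/mol too high.

Now I change the kind of energy, one term at a time. Zero-point energy is the vibrational energy that a molecule keeps even at absolute zero. With that term in, I reach a barrier that comes to 21.3 kcal/mol above the separated molecules, in electronic energy with zero-point energy at ωB97M-V/def2-TZVP//B3LYP-D3(BJ)/def2-SVP in the gas phase.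

Enthalpy is my next stop, where I find a barrier that comes to 20.6 kcal/mol above the separated molecules, in enthalpy at ωB97M-V/def2-TZVP//B3LYP-D3(BJ)/def2-SVP in the gas phase.

Free energy comes after that, and I note a barrier that comes to 35.3 kcal/mol above the separated molecules, in free energy (harmonic, 1 atm) at ωB97M-V/def2-TZVP//B3LYP-D3(BJ)/def2-SVP in the gas phase.

Then the low modes and the standard state, where I write down a barrier that comes to 33.8 kcal/mol above the separated molecules, in free energy (low modes after Grimme, 1 M) at ωB97M-V/def2-TZVP//B3LYP-D3(BJ)/def2-SVP in the gas phase.

I keep the geometries and change the level. On the geometries optimised at B3LYP-D3(BJ)/def2-SVP, the saddle point's and those of the minima on both sides, the barrier in electronic energy above the separated molecules in the gas phase comes to 13.6 kcal/mol at B3LYP-D3(BJ)/def2-SVP, 24.7 kcal/mol at B3LYP/6-31G(d), 18.5 kcal/mol at B3LYP-D3(BJ)/def2-TZVP, 17.5 kcal/mol at ωB97X-D/def2-SVP and 19.9 kcal/mol at ωB97M-V/def2-TZVP.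

Against the geometry's own level, in electronic energy in the gas phase, the change from B3LYP-D3(BJ)/def2-SVP to B3LYP/6-31G(d)//B3LYP-D3(BJ)/def2-SVP raises the barrier, counted from the separated molecules, by 11.1 kcal/mol.

Solvent comes last. I begin here: the barrier, counted from the separated molecules, moves by 0.7 kcal/mol on the way from the gas phase into a conductor-like polarizable continuum model of acetonitrile, at B3LYP-D3(BJ)/def2-SVP, in electronic energy: the two values count as about the same.

Next, the barrier, counted from the separated molecules, moves by 0.3 kcal/mol on the way from the gas phase into a conductor-like polarizable continuum model of toluene, at B3LYP-D3(BJ)/def2-SVP, in electronic energy: the two values count as about the same.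

Where does the step lead? The path closes with a -25.3 kcal/mol reaction energy between the minima at the two ends of the path, in electronic energy at ωB97M-V/def2-TZVP//B3LYP-D3(BJ)/def2-SVP in the gas phase.

I count a -33.5 kcal/mol reaction energy between the separate, relaxed molecules of the two sides, in electronic energy at ωB97M-V/def2-TZVP//B3LYP-D3(BJ)/def2-SVP in the gas phase.

The blind forecast of -21.0 kcal/mol for the reaction energy in electronic energy between the separate, relaxed molecules of the two sides at ωB97M-V/def2-TZVP//B3LYP-D3(BJ)/def2-SVP in the gas phase turned out 12.5 kcal/mol too high.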